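`C/[CH:7]=[CH:4]/[CH2:5][CH2:3]/[CH:2]=[CH:9]/C(N)=O>>C[C@@H:7]([CH:4]=[CH2:5])[C@@H:9](C(N)=O)[CH:2]=[CH2:3]`

`COC/[CH:9]=[CH:2]/[CH2:3][CH2:5]/[CH:4]=[CH:7]/C>>COC[C@H:9]([C@@H:7](C)[CH:4]=[CH2:5])[CH:2]=[CH2:3]`

As drawn, from left to right, either reaction is a Cope rearrangement.

The carbamoyl member and the methoxymethyl member share one reacting framework: an open chain of six carbons, C7, C4, C5, C3, C2 and C9, with a double bond at each end, C7-C4 and C2-C9, and two methylene carbons, C5 and C3, between them. Both double bonds are drawn trans, and C7 carries a methyl group in each reactant. In both reactions, the new bond C7-C9 forms between the ends of the chain, and C5-C3 breaks at its centre. C4-C5 rises to a double bond, and C3-C2 rises to a double bond. C7-C4 drops to a single bond, and C2-C9 drops to a single bond. The one group that is changed sits on C9, an atom that gains a bond. In the carbamoyl member it is a primary amide group, attached through its carbonyl carbon. In the methoxymethyl member it is a methylene group that carries a methoxy group. Each product is an open chain built on C7-C9: C7 bears the methyl group and a vinyl group made of C4 and C5, and C9 bears the changed group and a vinyl group made of C2 and C3.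

The level B3LYP-D3(BJ)/def2-SVP and the gas phase apply to every barrier here; both members' barriers are counted from the reactant at its lowest located minimum; the geometries come from B3LYP-D3(BJ)/def2-SVP for both kinds of energy, the harmonic frequencies from the same level; two barriers that lie 1.0 kcal/mol or less apart count as too close to call; 298.15 K and 1 atm, ideal gas, are the conditions of the free energies. In electronic energy, the carbamoyl member has a barrier of 32.1 kcal/mol and the methoxymethyl member one of 34.7 kcal/mol; the carbamoyl member's is the lower by 2.6 kcal/mol. In free energy the calculation gives 33.5 kcal/mol for the carbamoyl member and 36.4 kcal/mol for the methoxymethyl member; the gap is 2.9 kcal/mol, and the lower barrier is the carbamoyl member's. Between electronic energy and free energy the two barriers move by +1.4 kcal/mol (the carbamoyl member) and +1.7 kcal/mol (the methoxymethyl member): the gap (the methoxymethyl member's barrier less the carbamoyl member's) goes from +2.6 kcal/mol to +2.9 kcal/mol and so moves by 0.3 kcal/mol. With 254 pairs of 197 reactions of this class counted, the sizes of the moves have these medians: 0.7 kcal/mol for a barrier, 0.4 kcal/mol for a gap; for eight of ten gaps the move is 0.7 kcal/mol or less; counted over the 154 pairs whose gap is called in electronic energy: the same order in free energy in 143, the other order in none, too close to call in 11; the count takes in this pair too. Where a further pair of the class comes in, the gap in free energy is estimated as the gap in electronic energy, plus or minus 0.7 kcal/mol in eight cases of ten; a single barrier moves further, though by less than twice as much: 0.7 kcal/mol in the median against 0.4 kcal/mol; these numbers leave aside how near the harmonic treatment comes to the truth. With 0.3 kcal/mol, the move of this pair's gap lies within the allowance of 0.7 kcal/mol; and the order stands: the lower barrier is the carbamoyl member's in electronic energy and in free energy.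

How often such an estimate holds was counted on some computed cases of the class; for further cases it may hold less often.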